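`C[BH-:6](C)[N+:8](C(F)(F)F)=[CH2:3]>>C[B:6](C)[N:8](C(F)(F)F)[CH3:3]`

`C[BH-:6](C)[N+:8](C1OCCO1)=[CH2:3]>>C[B:6](C)[N:8](C1OCCO1)[CH3:3]`

As drawn, from left to right, either reaction is a hydride shift from boron to carbon in the Lewis adduct of a borane and an imine.

The trifluoromethyl member and the 1,3-dioxolan-2-yl member share one reacting core. In each reactant, B6 carries a formal negative charge, two methyl groups and the hydrogen H6. B6 is bonded to N8, which carries a formal positive charge and is joined by a double bond to the methylene carbon C3. In both reactions H6-C3 forms, B6-H6 breaks, and C3-N8 drops to a single bond. The one group that is changed is the third substituent on N8. It stands directly on a reacting atom: N8 is the atom that loses its double bond to C3, and it is bonded to both C3 and B6. In the trifluoromethyl member, N8 bears a carbon with three fluorine atoms. In the 1,3-dioxolan-2-yl member, N8 bears the ring carbon that lies between two oxygen atoms. This group is a five-membered ring of three carbon atoms and two oxygen atoms. Each product is an uncharged molecule. Its N8 bears the varied group, a methyl group built from C3 and the former H6, and B6, which now has three bonds: two to methyl groups and one to N8.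

A gap is called only where it is larger than 1.0 kcal/mol; all barriers here are electronic energies from one level, B3LYP-D3(BJ)/def2-SVP; the zero of both barriers is the reactant at its lowest located minimum; each structure is the one optimised in the gas phase, with the solvent model added by a single-point calculation.

In the gas phase, the trifluoromethyl member has a barrier of 18.4 kcal/mol and the 1,3-dioxolan-2-yl member one of 24.8 kcal/mol; the trifluoromethyl member's is the lower by 6.4 kcal/mol.

The barriers in a conductor-like polarizable continuum model of acetonitrile are 21.5 kcal/mol for the trifluoromethyl member and 27.7 kcal/mol for the 1,3-dioxolan-2-yl member: the trifluoromethyl member has the lower barrier, by 6.2 kcal/mol.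

Going from the gas phase to the conductor-like model of acetonitrile, the barrier of the trifluoromethyl member moves by +3.1 kcal/mol, that of the 1,3-dioxolan-2-yl member by +2.9 kcal/mol; the gap between the two, counted as the 1,3-dioxolan-2-yl member's barrier less the trifluoromethyl member's, changes from +6.4 kcal/mol to +6.2 kcal/mol, by 0.2 kcal/mol.

With 115 pairs of 80 reactions of this class counted, a barrier's move has a median size of 2.7 kcal/mol, a gap's move one of 0.5 kcal/mol, and eight of ten gaps move by no more than 1.0 kcal/mol; 75 of the pairs have a gap that is called in the gas phase: in the conductor-like model of acetonitrile the order is kept in 65 of these, turned round in none and too close to call in 10; this pair is among those counted.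

Should a further pair of this class come up, carry the gap over from the gas phase to the conductor-like model of acetonitrile unchanged and allow 1.0 kcal/mol, which covers eight cases of ten; a barrier by itself moves by 2.7 kcal/mol in the median, at least twice as far as a gap (0.5 kcal/mol); these numbers are on the change of medium alone, not on how true the continuum model is.

This pair's own move of the gap, 0.2 kcal/mol, lies within the 1.0 kcal/mol that covers eight cases of ten; the order of the two holds, with the trifluoromethyl member the lower in the gas phase as in the conductor-like model of acetonitrile.

How often such an estimate holds was counted on some computed cases of the class; for further cases it may hold less often.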